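`CC(=O)c1cccc(-n2nnc3c2nc(C)n[c:4]3[I:5])c1.[Cu:2]<-1([N:3]2CCCC2=[O:6])<-[NH:1](CC[NH]1C)C`

A: The acetylphenyl group on the triazole ring and the methyl on the diazine ring stay untouched on both sides of the step, and Cu2 keeps N3.

B: Draw it.

A: Here it is: `CC(=O)c1cccc(-n2nnc3c2nc(C)n[c:4]3[I:5])c1.[Cu:2]<-1([N:3]2CCCC2=[O:6])<-[NH:1](CC[NH]1C)C>>[Cu:2]<-1(<-[NH:1](C)CC[NH]1C)([N:3]1CCCC1=[O:6])([I:5])[c:4]1nc(C)nc2n(-c3cc(C(=O)C)ccc3)nnc21`. The source of energies and geometries is a neural network potential named OrbMol v2.

B: How do I read the drawing?

A: In the drawing an arrow marks a bond for which the ligand gives both electrons. In the drawing Cu2-C4 and Cu2-I5 form, and C4-I5 breaks.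

B: What kind of step is that?

A: The step is the cleavage of an aryl-halogen bond at a neutral copper complex, an oxidative addition.

B: What sits on the metal?

A: The ligands on Cu2 at the start include dimethylethylenediamine and a deprotonated pyrrolidinone. The two molecules form a single complex at the start. The aryl halide is not yet bound to Cu2 at the start, and its approach is part of the climb.

B: And the electrons?

A: The complex was treated as a singlet throughout.

B: The forecaster had the drawing, the kind of step, the method and a note on the starting form, and no number. The forecaster judged Cu2 electron-rich, fed by the anionic N3 and the amine donors, and ready to donate into the C4-I5 antibonding orbital. It reasoned that the electron-poor fused ring, the ring nitrogen beside C4 and the ketone all lowered that acceptor and eased the step. It still expected a substantial barrier, as the filled, contracted metal shell gave up electrons reluctantly, had to bend and crowd, and the partner already lay against the complex, leaving no dispersion gain. It judged the product mildly uphill, with a strong bond to an electron-poor aryl set against a poorly stabilised, crowded metal. It expected a fairly late saddle point with a triangle of Cu2, C4 and I5, Cu2-C4 almost formed and C4-I5 stretched well past its normal length.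

A: OrbMol v2 was fitted to ωB97M-V/def2-TZVPD; a small network taught at this level on similar steps corrected the electronic energies.

B: What did the step cost?

A: Energies are gas-phase electronic energy, measured from the first minimum. The step takes a climb of 6.9 kcal/mol to the saddle point. The start is one located arrangement of the partners, in one conformer, which need not be the lowest. On the barrier the forecaster gave 21.0 kcal/mol, which is 14.1 kcal/mol too high.

B: And the end of the step?

A: The second minimum sits 1.1 kcal/mol above the first, and the product form faces a barrier that comes to 5.8 kcal/mol for the way back. The guess for end minus start, 6.0 kcal/mol, ended up 4.9 kcal/mol too high.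

B: How far has the metal reached C4?

A: Cu2-C4 is 2.07 Å at the transition state and 1.90 Å in the product form. On Cu2-C4 at the saddle point the forecaster gave 1.98 Å, which is 0.09 Å too short.

B: And the breaking bond?

A: At the saddle point C4-I5 reads 2.28 Å; it is 2.08 Å in the reactant form and 2.88 Å in the product form. On C4-I5 at the saddle the forecaster gave 2.42 Å, which is 0.14 Å too long.

B: And the other bonds on Cu2?

A: Cu2-I5 is 2.59 Å in the transition state and 2.50 Å in the product form. Cu2-N3 goes from 1.97 Å in the transition structure to 1.94 Å in the product form.

B: And the angles at the metal?

A: The angle C4-Cu2-I5 is 57° at the saddle point and 81° in the product form. The angle N3-Cu2-C4 is 96° in the transition structure and 86° in the product form.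

B: What about H1 on the diamine and O6 on the pyrrolidinone?

A: In the reactant form H1···O6 is 1.9 Å, at the transition state 1.8 Å, in the product form 1.7 Å. At the end of this step one nitrogen of the chelating ligand is held only loosely by copper.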